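In methylketene, `C[CH:8]=[C:4]=O`, the carbon C8 carries a methyl group and a hydrogen, and it is doubly bonded to C4, which in turn is doubly bonded to an oxygen. In carbonic acid, `O[C:9](O)=[O:7]`, the carbon C9 carries two hydroxyl groups and is doubly bonded to O7. The product `C[CH:8]1[C:4](=O)[O:7][C:9]1(O)O` is a ring of four atoms as drawn, in which C8, C4, O7 and C9 are joined in that sequence. Two bonds form: C8-C9 closes between the methyl-bearing carbon and the dihydroxy carbon, and C4-O7 closes between the ketene's middle carbon and the carbonyl oxygen. C8-C4 drops to a single bond. C9-O7 drops to a single bond as well. No bond is marked as breaking, so the whole question is how the two new bonds are staged.

The forecaster reasoned that C4 should be the electrophilic site of the ketene. It thought that O7 would be a fair nucleophile, since the two hydroxyl groups on C9 should feed electron density to it. O7 was therefore expected to reach for C4 as the opening event. The forecaster pictured negative charge gathering on the ketene oxygen and positive character at C9 that the hydroxyl groups would steady. C8 was expected to turn nucleophilic only afterwards and then to close onto C9. The forecaster argued that the hydroxyl groups should make C9 a poor electrophile, so that the second closure would be delayed and the path would run in two stages. For the barrier, the forecaster reasoned that a four-membered closure onto such a carbon would be costly with nothing to support the charge separation. The transition state was expected to be central, because the forecaster thought that the oxygen-carbon closure would govern it.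

Following the path needs two conventions. For the energies, energies are given in electronic energy at B3LYP-D3(BJ)/def2-SVP in the gas phase, unless something else is named, and a barrier is counted from the complex of the two partners. For the bonds, the bond orders are of Wiberg's kind, in the IAO basis. At the reactant end the things to look at are the two gaps across the nascent ring: 3% into the stretch of the path in which the bonds change, the electronic energy at B3LYP-D3(BJ)/def2-SVP in the gas phase stands at 19.7 kcal/mol above the complex of the two partners; C8-C9 is 2.63 Å long (bond order 0.02), C4-O7 is 2.11 Å long (0.12). The top of the path is the next matter, and the computed profile has a barrier of 38.8 kcal/mol in electronic energy above the complex of the two partners at B3LYP-D3(BJ)/def2-SVP in the gas phase. A single-point refinement on the same geometry yields a barrier of 39.7 kcal/mol in electronic energy above the complex of the two partners at ωB97M-V/def2-TZVP//B3LYP-D3(BJ)/def2-SVP in the gas phase. On the height, the blind forecast of 35.0 kcal/mol for the barrier in electronic energy above the complex of the two partners at B3LYP-D3(BJ)/def2-SVP in the gas phase lies 3.8 kcal/mol under the calculated value. Where the summit lies along the bond changes is a separate question: the blind forecast that the transition state would be central holds: judged by how far the bond changes have come, the transition state is central. The product end shows the same two contacts within the closed ring: 99% into the stretch of the path in which the bonds change, the electronic energy at B3LYP-D3(BJ)/def2-SVP in the gas phase stands at 17.4 kcal/mol above the complex of the two partners; C8-C9 is 1.64 Å long (bond order 0.86), C4-O7 is 1.38 Å long (0.99). The blind forecast that the path would run in two stages does not hold: the path runs in one stage. As to the sequence of the two closures, the forecast that C4-O7 would change before C8-C9 along the path has the numbers leaning for it: the bond orders at both points above put C4-O7 ahead, though the lead is not wide enough on every measure for a firm call.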